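`CC/[C:3]([CH3:4])=[CH:6]/[CH:2]=[O:9]>>CC[C:3](=[CH2:4])/[CH:6]=[CH:2]\[OH:9]`

`Clc1ccc(/[C:3]([CH3:4])=[CH:6]/[CH:2]=[O:9])cc1>>Clc1ccc([C:3](=[CH2:4])/[CH:6]=[CH:2]\[OH:9])cc1`

One class holds both reactions shown: taken from left to right as drawn, either one is a [1,5] sigmatropic shift of hydrogen from a methyl group, cis to the carbonyl group, to the oxygen of an enone or enal, giving a dienol.

Same in both the ethyl member and the 4-chlorophenyl member: the five heavy atoms that carry the change, O9, C2, C6, C3 and C4, with identical labels on each side, plus H4. Left-hand side of each: an enal. O9 is the carbonyl oxygen on C2, C2 is joined to C6, C6 is double-bonded to C3, and C3 carries the methyl carbon C4, which holds H4. Right-hand side of each: a dienol. O9 is a hydroxyl oxygen on C2, and C4 is a methylene end on C3.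

New on the right: H4-O9 forms. Gone from the left: H4-C4 breaks. The drawn skeleton changes too: C4-C3 rises to a double bond, C6-C2 rises to a double bond, C3-C6 drops to a single bond and C2-O9 drops to a single bond.

One group differs. The ethyl member has an ethyl group on C3; the 4-chlorophenyl member has a 4-chlorophenyl group there. On both sides that group is attached directly to C3, an atom whose bonds change. The chlorine is further off, on the ring carbon opposite the one bonded to C3.

Neither kind of energy has structures of its own: structures and harmonic frequencies are those of B3LYP-D3(BJ)/def2-SVP; a difference of 1.0 kcal/mol or less is too close to call; above that, the lower reaction energy is the more negative or less positive one; one definition serves both members: right-hand side less left-hand side, taken between the reactant and the product, each at its lowest located minimum; what is compared throughout is the reaction energy at B3LYP-D3(BJ)/def2-SVP in the gas phase; each free energy is that of ideal gases at 1 atm and 298.15 K.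

Taken in electronic energy, the reaction energy is 10.7 kcal/mol in the ethyl member's case and 9.2 kcal/mol in the 4-chlorophenyl member's; the two differ by 1.5 kcal/mol, with the 4-chlorophenyl member the lower.

The reaction energies in free energy are 11.7 kcal/mol (the ethyl member) and 10.2 kcal/mol (the 4-chlorophenyl member); the 4-chlorophenyl member's reaction energy is the lower of the two, by 1.5 kcal/mol.

The difference, the 4-chlorophenyl member's reaction energy less the ethyl member's, is what a formal exchange would cost or give: the 4-chlorophenyl member's reaction forwards together with the ethyl member's backwards.

From electronic energy to free energy, +1.0 kcal/mol is the shift of the ethyl member's reaction energy and +1.0 kcal/mol that of the 4-chlorophenyl member's: the difference stays at -1.5 kcal/mol, the same to the tenth.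

The count for this class covers 75 pairs built from 67 reactions: the median shift of a reaction energy is 1.5 kcal/mol in size, the median change of a difference 0.3 kcal/mol; eight in ten differences change by 0.5 kcal/mol or less; a lower member can be named in electronic energy in 44 pairs: in free energy the same member is lower in 39, the other in none, and the call is too close in 5; that count includes this pair.

Looking ahead to the next pair of this class, take the difference as it stands in electronic energy and use that value in free energy: eight pairs out of ten stay within 0.5 kcal/mol; the lower member stays the lower in 39 of 44 pairs that can be ranked; single reaction energies are shifted at least twice as much, 1.5 kcal/mol against 0.3 kcal/mol in the median; agreement between the two settings is counted; the accuracy of the harmonic treatment is a separate matter.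

In this pair the difference is the same to the tenth at both settings, within the rule's 0.5 kcal/mol; and the 4-chlorophenyl member keeps the lower reaction energy from electronic energy to free energy.

How often such an estimate holds was counted on some computed cases of the class; for further cases it may hold less often.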